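What sits at the reacting atoms in this step? Read it off the drawing with me: `CCC[CH2:6][CH2:3][N+:8](C)(C)[O-:5]>>CCC[CH:6]=[CH2:3].C[N:8](C)[OH:5]`. The step drawn here, read from left to right, is a Cope elimination. Start at the nitrogen, N8. It carries a formal positive charge and four groups: two methyl groups, the oxygen O5 and the carbon C3. O5 carries a formal negative charge and is bonded to nothing but N8. You are looking at an amine oxide, with its two formal charges on neighbouring atoms. What sits on C3? It is a methylene group, bonded to N8 on one side and to C6 on the other. And C6? It is a methylene group as well, the neighbour of C3 along the unbranched pentyl chain. It bears a propyl group, and one of its two hydrogens is named H6.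

Which bonds change? One bond forms and two break. The H6-C6 bond breaks, and the new H6-O5 bond forms. The C3-N8 bond breaks too, which parts the nitrogen from the chain. C6-C3 rises to a double bond. What about the propyl group and the two methyl groups? They stay where they are drawn, and none of their bonds is on the list of changes.

What comes out? Two neutral molecules. One is an alkene of five carbons, with C3 now a terminal methylene and C6 bearing the propyl group and one hydrogen. The other is dimethylhydroxylamine, where O5 now bears the former H6.

The geometries come from B3LYP-D3(BJ)/def2-SVP; the barriers, electronic energies in the gas phase, count from the reactant at its lowest located minimum. Between B3LYP-D3(BJ)/def2-SVP and ωB97M-V/def2-TZVP this step's barrier moves by +8.1 kcal/mol: from 19.7 kcal/mol to 27.8 kcal/mol. The 58 steps of its class computed alike show +9.1 kcal/mol in the median for that change, eight of ten between +4.8 kcal/mol and +12.4 kcal/mol: this step lies inside that span. The barrier at B3LYP-D3(BJ)/def2-SVP with the class's median added came within 4.3 kcal/mol of the barrier at ωB97M-V/def2-TZVP in eight of ten or more of these steps: allow for as much on a next step of the class. Tried on this step: 28.8 kcal/mol expected, 27.8 kcal/mol found at ωB97M-V/def2-TZVP: off by 1.0 kcal/mol, inside the allowance.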